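Let us put the step on the board and read it slowly: `C(Cc1cn(Cc2ccc(F)cc2)c2c1cccc2)(=O)N[c:8]1ccn[cH:3][cH:9]1.F[C:6](F)F>>C(C(=O)N[C:8]1[C@H:9]([C:6](F)(F)F)[CH:3]=NC=C1)c1c2c(cccc2)n(Cc2ccc(cc2)F)c1`. The forecaster thought of the trifluoromethyl radical as strongly electrophilic, pyramidal and reactive. In kind, the step is an addition of a small carbon radical to a carbon of a six-membered aromatic ring.

We can read the drawing together. The substrate carries its amide nitrogen on C8, and C9 sits between C8 and C3 in the six-membered ring. One bond forms as drawn, C9-C6, between the ring and the radical carbon. In the drawn product C8-C9 and C9-C3 are single bonds, C9 carries the trifluoromethyl group, and the unpaired electron stands on C8.

Let us stay with the forecaster for a moment, before any number. The forecaster expected a clearly exothermic addition with an early transition state. It reasoned that the strong new bond would repay what the ring gives up. The forecaster argued that the ring nitrogen would slightly disfavour attack by an electrophilic radical. It judged that C9 would be the position least depleted by that nitrogen. The forecaster reasoned that the amide nitrogen would donate into the ring and would stabilise the radical at C8. These effects should offset the ring's deficiency and should lower the barrier somewhat. Polar attraction might also stabilise the approach. The forecaster guessed a figure for the barrier on these lines. An early transition state would imply a forming bond stretched beyond its final length, and the forecaster guessed a figure for that distance too.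

Now we turn to the calculation. The measure is gas-phase electronic energy, from the separate molecules. Energies and geometries were produced by OrbMol v2, which is a neural network potential.

This addition has a barrier that comes to 2.9 kcal/mol. The blind forecast of 3.5 kcal/mol for the barrier lies 0.6 kcal/mol over the calculated value. Between the two sides of the equation we have a reaction energy of -23.8 kcal/mol between the separated, relaxed molecules of the two sides. The barrier rests on a single starting conformer.

Let us look at the ring next. The substrate has C8-C9 of length 1.39 Å at the reactant end of the path and C9-C3 measuring 1.38 Å at the reactant end of the path. The calculation then gives C8-C9 at 1.42 Å in the transition structure and C9-C3 measuring 1.41 Å at the transition state. The optimised radical has C8-C9 at 1.51 Å at the product end of the path and C9-C3 measuring 1.51 Å at the end of the path.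

Now the new bond. The optimised radical has C9-C6 measuring 1.53 Å at the path's end, and the saddle point has C9-C6 at 2.23 Å in the transition state. The forecast of 2.32 Å for C9-C6 is 0.09 Å longer than the calculated value. The potential approximates ωB97M-V/def2-TZVPD. The energy of the separated reactants was raised by four tenths of a kcal/mol, a shift fitted to DFT on similar steps.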